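`C/[N+:4]([CH2-:3])=[CH:9]/[C:1](C)=O.C/[CH:5]=[CH:7]/OC(F)(F)F`

One group is changed, and it sits on the alkene: C7 carries a trifluoromethoxy group in `C/[CH:5]=[CH:7]/OC(F)(F)F` and a cyanomethyl group in `C/[CH:5]=[CH:7]/CC#N`. The dipole `[CH2-]/[N+](C)=C\C(C)=O` stands unchanged in both reactions, and C5 keeps its methyl group. The two reactions as drawn are `C/[N+:4]([CH2-:3])=[CH:9]/[C:1](C)=O.C/[CH:5]=[CH:7]/OC(F)(F)F>>C[N:4]1[CH2:3][C@@H:5](C)[C@H:7](OC(F)(F)F)[C@@H:9]1[C:1](C)=O` and `C/[N+:4]([CH2-:3])=[CH:9]/[C:1](C)=O.C/[CH:5]=[CH:7]/CC#N>>C[N:4]1[CH2:3][C@@H:5](C)[C@H:7](CC#N)[C@@H:9]1[C:1](C)=O`.

Which atoms does the group touch? Two bonds form, C9-C7 and C3-C5. The changed group stands directly on C7, an atom of the new bond C9-C7, and the methylene end C3 closes onto C5 at the other end of the alkene. Each product holds a five-membered ring with one nitrogen in it.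

Three questions are open. How high is the barrier in each member? How far has each new bond come at the transition state? And where does the charge on the alkene carbons stand?

The barrier comes in here. Unless something else is named, barriers are counted from the separated molecules and given in electronic energy, in the gas phase, at ωB97M-V/def2-TZVP//B3LYP-D3(BJ)/def2-SVP. The members are compared by their endo transition states, and the exo ones are left out. Endo and exo go by the alkene's methyl group here, and not by the group that is varied. In the calculation, from the trifluoromethoxy member to the cyanomethyl member the barrier in electronic energy above the separated molecules at ωB97M-V/def2-TZVP//B3LYP-D3(BJ)/def2-SVP in the gas phase goes down by 1.7 kcal/mol, from 9.1 kcal/mol to 7.4 kcal/mol. For the same structures, the calculation adds that the barrier in electronic energy above the separated molecules at B3LYP-D3(BJ)/def2-SVP in the gas phase for the cyanomethyl member, 1.7 kcal/mol, is lower than that for the trifluoromethoxy member, 4.7 kcal/mol.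

How far has each bond come? Bond orders are Wiberg bond orders in the IAO basis and charges are IAO charges, at B3LYP-D3(BJ)/def2-SVP. How long is C9-C7, the bond at the changed atom? Here the optimised structures show that C9-C7 at the transition state of the trifluoromethoxy member, 2.51 Å, is shorter than that bond at the transition state of the cyanomethyl member, 2.68 Å.

And C3-C5, at the other end of the alkene? C3-C5 at the transition state of the cyanomethyl member, 2.09 Å, is shorter than that bond at the transition state of the trifluoromethoxy member, 2.20 Å.

How do the two distances compare inside each member? For the trifluoromethoxy member, C3-C5 at the transition state of the trifluoromethoxy member, 2.20 Å, is shorter than C9-C7, 2.51 Å. For the cyanomethyl member, C3-C5 at the transition state of the cyanomethyl member, 2.09 Å, is shorter than C9-C7, 2.68 Å.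

Which of the two bonds has come further in the cyanomethyl member? C3-C5 is further along than C9-C7 at the transition state of the cyanomethyl member.

Where do the transition states stand on the path? The transition state is early in both members.

What charge sits on the carbons that are bonding? At C7, the atom that carries the change, the charge on C7 at the transition state of the trifluoromethoxy member, -0.01 e, is more positive than that at the transition state of the cyanomethyl member, -0.15 e. At C5, the charge on C5 at the transition state of the cyanomethyl member, -0.13 e, is more positive than that at the transition state of the trifluoromethoxy member, -0.16 e. On the dipole, at C9, the charge on C9 at the transition state of the trifluoromethoxy member, -0.19 e, and that at the transition state of the cyanomethyl member, -0.19 e, are about the same.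

Where does the step end? The computed result for the two products is that the reaction energy in electronic energy between the separate, relaxed molecules of the two sides at ωB97M-V/def2-TZVP//B3LYP-D3(BJ)/def2-SVP in the gas phase for the trifluoromethoxy member, -57.4 kcal/mol, is lower than that for the cyanomethyl member, -55.6 kcal/mol.

Does the C3-C5 distance at the transition state go along with the barrier here?

In this pair the lower barrier in electronic energy above the separated molecules at ωB97M-V/def2-TZVP//B3LYP-D3(BJ)/def2-SVP in the gas phase goes with the shorter C3-C5 distance at the transition state.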